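`C[C@@H:3](c1ncco1)[OH:4].CC/[CH:9]=[N:5]/C>>C[C:3](c1ncco1)=[O:4].CC[CH2:9][NH:5]C`

`C[C@H:3](c1ccoc1)[OH:4].CC/[CH:9]=[N:5]/C>>C[C:3](c1ccoc1)=[O:4].CC[CH2:9][NH:5]C`

Each of the two reactions drawn here, read from left to right, is an uncatalysed transfer of two hydrogens from an alcohol to an imine.

One group separates the two reactions: the five-membered ring on C3, itself a reacting atom, which is an oxazol-2-yl ring in the oxazol-2-yl member and a 3-furyl ring in the 3-furyl member. In the oxazol-2-yl member the ring is attached through the carbon that stands between its nitrogen and its oxygen; in the 3-furyl member it is attached through a carbon with no bond to the ring oxygen. Each alcohol is a secondary one: C3 bears the ring, a methyl group, the hydroxyl oxygen O4 and the hydrogen H3, and O4 carries H4. The partner is the same imine in both members, with C9 doubly bonded to N5, an ethyl group on C9 and a methyl group on N5. Two bonds form, H3-C9 and H4-N5, and two break, H3-C3 and O4-H4. C3-O4 rises to a double bond, and C9-N5 drops to a single bond. The products are a methyl ketone, with the ring of its member on the carbonyl carbon C3, and a secondary amine, the same in both members, with a propyl group and a methyl group on N5.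

Gaps of 1.0 kcal/mol or less are left uncalled; either member's barrier starts from the separated molecules; the geometries come from B3LYP-D3(BJ)/def2-SVP for both levels; electronic energy and the gas phase apply to every barrier here. The oxazol-2-yl member comes to a barrier of 18.9 kcal/mol at B3LYP-D3(BJ)/def2-SVP, the 3-furyl member to one of 17.6 kcal/mol, a gap of 1.3 kcal/mol with the 3-furyl member as the lower. For the oxazol-2-yl member the barrier at B3LYP-D3(BJ)/def2-TZVP is 24.0 kcal/mol, for the 3-furyl member it is 22.3 kcal/mol: the 3-furyl member has the lower barrier, by 1.7 kcal/mol. The change from B3LYP-D3(BJ)/def2-SVP to B3LYP-D3(BJ)/def2-TZVP moves the oxazol-2-yl member's barrier by +5.1 kcal/mol and the 3-furyl member's by +4.7 kcal/mol; with its sign, as the 3-furyl member's barrier less the oxazol-2-yl member's, the gap reads -1.3 kcal/mol and then -1.7 kcal/mol: a move of 0.4 kcal/mol. Taking the counted pairs of the class together, 192 pairs of 189 reactions, 5.8 kcal/mol is the median size of a barrier's move and 0.3 kcal/mol that of a gap's; eight of ten gaps move by 0.8 kcal/mol or less; of the 103 pairs with a called gap at B3LYP-D3(BJ)/def2-SVP the order is the same at B3LYP-D3(BJ)/def2-TZVP for 87, the other way round for none and too close to call for 16; the class's count takes in this pair too. When a further pair of the class is taken up, what the gap is at B3LYP-D3(BJ)/def2-SVP serves as the estimate at B3LYP-D3(BJ)/def2-TZVP, and eight of ten stay within 0.8 kcal/mol of that; against a gap's 0.3 kcal/mol, a barrier's own median move is 5.8 kcal/mol: twice as much or more; the 0.8 kcal/mol comes from the spread of the gaps' moves and says nothing of the error of either level. Here the gap moves by 0.4 kcal/mol, which is within the allowance of 0.8 kcal/mol; the pair's order holds: the 3-furyl member has the lower barrier at B3LYP-D3(BJ)/def2-SVP and at B3LYP-D3(BJ)/def2-TZVP.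

How often such an estimate holds was counted on some computed cases of the class; for further cases it may hold less often.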